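The bonds to make and break stand in the drawn reaction, `Cl[C:2]1=[CH:9][CH:12]=[CH:11][CH2:13][CH2:7]1.O=C1OC(=O)[CH:3]=[CH:10]1>>Cl[c:2]1[cH:9][cH:12][cH:11][cH:13][cH:7]1.O=C1OC(=O)[CH2:3][CH2:10]1`: H13-C10 and H7-C3 form, H13-C13 and C7-H7 break. As drawn, from left to right, this step is a transfer of two hydrogens from a dihydroarene to an alkene, drawn as one step.

The molecule that gives up its hydrogens is `Cl[C:2]1=[CH:9][CH:12]=[CH:11][CH2:13][CH2:7]1`, a six-membered carbon ring with a chlorine on C2. The ring runs C2, C9, C12, C11, C13, C7 and back to C2. C2-C9 and C12-C11 are drawn as double bonds, joined through the single bond C9-C12. C13 and C7 are neighbouring ring carbons that carry two hydrogens each, and each gives up one of them: H13 from C13, H7 from C7. C7 is bonded to C2, the carbon with the chlorine, and C13 is bonded to C11, which bears one hydrogen.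

The molecule that takes up the hydrogens is maleic anhydride, `O=C1[CH:10]=[CH:3]C(=O)O1`, a five-membered ring of four carbons and one oxygen. Its two carbonyl carbons are joined through the ring oxygen, and each is bonded to one end of the double bond C10-C3. C3 and C10 each bear one hydrogen and one carbonyl group. C3 receives H7 and C10 receives H13.

In the six-membered ring, C13-C7, C13-C11, C7-C2 and C9-C12 gain double-bond character, and the drawn double bonds C2-C9 and C12-C11 become bonds of a benzene ring: this is chlorobenzene, `Cl[c:2]1[cH:9][cH:12][cH:11][cH:13][cH:7]1`, with the chlorine on C2 and one hydrogen on each of the other five carbons. In the anhydride, C10-C3 drops to a single bond, which gives succinic anhydride, `O=C1[CH2:10][CH2:3]C(=O)O1`, with two hydrogens on each of C3 and C10.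

Counted from the separated molecules: electronic energies, gas phase, geometries from B3LYP-D3(BJ)/def2-SVP throughout. The barrier of this step: 25.3 kcal/mol at B3LYP/def2-SVP; 18.3 kcal/mol at B3LYP-D3(BJ)/def2-SVP; the move, -7.0 kcal/mol. Of its class 32 steps are computed alike: for them that move has a median of -8.2 kcal/mol, and eight of ten lie between -10.6 kcal/mol and -5.3 kcal/mol: this step lies inside that span. The barrier at B3LYP/def2-SVP with the class's median added came within 2.9 kcal/mol of the barrier at B3LYP-D3(BJ)/def2-SVP in eight of ten or more of these steps: allow for as much on a next step of the class. On this step itself 25.3 kcal/mol with the median added gives 17.1 kcal/mol, 1.2 kcal/mol from the 18.3 kcal/mol at B3LYP-D3(BJ)/def2-SVP: within that allowance; taken as it is, the barrier at B3LYP/def2-SVP misses that at B3LYP-D3(BJ)/def2-SVP by 7.0 kcal/mol; this step is one of the 32 steps counted. B3LYP-D3(BJ)/def2-SVP puts this step's barrier too low: on the same geometries ωB97M-V/def2-TZVP gives 30.0 kcal/mol.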